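Exam question: trace the following step along its path, from the reactant end to the product end: `CC(=O)/[CH:9]=[N+:6](\C)[CH2-:2].CO[C:5](C)=[CH2:4]>>CO[C@:5]1(C)[C@@H:9](C(C)=O)[N:6](C)[CH2:2][CH2:4]1`.

The answer starts at the reactant end, with the two partners as drawn. The left partner has a core of three atoms, C9, N6 and C2. N6 carries a formal positive charge and a methyl group, and a double bond joins it to C9. C2 is a methylene end with a formal negative charge, joined to N6 by a single bond. C9 bears one hydrogen and an acetyl group. The right partner holds a double bond between C5 and C4: C4 is a methylene end, and C5 bears a methoxy group and a methyl group. C9 and C5 are unbonded at this end, and so are C2 and C4.

As drawn, from left to right, this step is a 1,3-dipolar cycloaddition of an azomethine ylide to an alkene.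

The two sides of the arrow name the changes. Two bonds form, C9-C5 and C2-C4. C5-C4 and C9-N6 each drop to a single bond. The product holds a five-membered ring of four carbon atoms and one nitrogen atom. Going round that ring from N6, one meets C2, C4, C5 and C9, and C9 closes the ring back onto N6. C5 keeps its methoxy and methyl groups, C9 its acetyl group and N6 its methyl group. N6 and C2 carry no formal charge on the product side, and C5 and C9 are stereocentres there.

The transition state of this path has the shape endo, with the acetyl carbonyl group s-cis to the C9-N6 double bond. Endo and exo go by the alkene's methyl group here, and not by its ether group. For the energies, here the level is B3LYP-D3(BJ)/def2-SVP in the gas phase, energies are told in electronic energy and a barrier is measured from the complex of the two partners, save where something else is named. For the bonds, by bond order is meant the Wiberg bond order in the IAO basis.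

Where does the transition state lie? The transition state comes at 38% of the stretch of the path in which the bonds change. The atoms to look at there are C9 and C5, then C2 and C4. 38% into the stretch of the path in which the bonds change, the electronic energy at B3LYP-D3(BJ)/def2-SVP in the gas phase stands at 13.5 kcal/mol above the complex of the two partners; C9-C5 is 2.56 Å long (bond order 0.21), C2-C4 is 2.20 Å long (0.39).

How high does it stand? The calculation gives a 13.5 kcal/mol barrier above the complex of the two partners, in electronic energy at B3LYP-D3(BJ)/def2-SVP in the gas phase. Beside it stands a 16.0 kcal/mol barrier above the complex of the two partners, in electronic energy at ωB97M-V/def2-TZVP//B3LYP-D3(BJ)/def2-SVP in the gas phase.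

How far have the forming bonds come at the transition state? Early or late is judged here by the bond orders: on average the two forming bonds have come 31% of their way at the transition state (early under 40%, late over 60%), which makes it early; the place on the way, in per cent of the stretch, is a second measure. Along the path the bonds change in one stage.

Then C9, C5, C2 and C4 are the atoms to look at once more. 74% into the stretch of the path in which the bonds change, the electronic energy at B3LYP-D3(BJ)/def2-SVP in the gas phase stands at 7.6 kcal/mol below the complex of the two partners; C9-C5 is 2.18 Å long (bond order 0.56), C2-C4 is 1.65 Å long (0.92). The point at 74% of that stretch is not the path's end: its energy stands 22.7 kcal/mol above the minimum at the product end of the path. The step has a -30.3 kcal/mol reaction energy between the minima at the two ends of the path, in electronic energy at B3LYP-D3(BJ)/def2-SVP in the gas phase. This step's reaction energy is better taken from ωB97M-V/def2-TZVP, which on the same geometries gives -40.2 kcal/mol.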